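The drawing of `C[C:7]1=[CH:5][CH:9]=[CH:1][C@H:6]1[Si:4](C)(C)C` comes first: a five-membered carbon ring in which C6 carries the trimethylsilyl group and a hydrogen, while its neighbour C7 carries the methyl group. The other ring neighbour of C6 is C1. In the product `C[C:7]1=[CH:6][C@H:1]([Si:4](C)(C)C)[CH:9]=[CH:5]1`, the trimethylsilyl group stands on C1 and the methyl group remains on C7.

What has to change? Si4-C6 breaks and Si4-C1 forms. C6-C7 rises to a double bond, and C9-C5 rises to a double bond. C1-C9 drops to a single bond, and C5-C7 drops to a single bond.

The drawing leaves the energies open. How high is the barrier to this passage of silicon from C6 to C1? How far does that number differ from level to level? And what separates reactant from product?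

The saddle point and the minima on both sides were optimised at B3LYP-D3(BJ)/def2-SVP in gas phase; every other level here is a single point on those geometries. The level is B3LYP-D3(BJ)/def2-SVP in the gas phase and the energies are given in electronic energy, unless something else is named; a barrier is counted from the reactant at its lowest located minimum.

The calculation gives a barrier in electronic energy above the reactant at its lowest located minimum at B3LYP-D3(BJ)/def2-SVP in the gas phase that comes to 15.5 kcal/mol. Can that number stand alone? Take away the dispersion term and keep the basis set: what then? On those geometries, the answer is a barrier in electronic energy above the reactant at its lowest located minimum at B3LYP/def2-SVP//B3LYP-D3(BJ)/def2-SVP in the gas phase that comes to 15.7 kcal/mol. What do two other basis sets give with the dispersion term in place? On the same geometries, one of them brings a barrier in electronic energy above the reactant at its lowest located minimum at B3LYP-D3(BJ)/6-31G(d)//B3LYP-D3(BJ)/def2-SVP in the gas phase that comes to 15.3 kcal/mol. The second brings a barrier in electronic energy above the reactant at its lowest located minimum at B3LYP-D3(BJ)/def2-TZVP//B3LYP-D3(BJ)/def2-SVP in the gas phase that comes to 15.6 kcal/mol. What does a second functional give on the original basis set? On the same geometries, it brings a barrier in electronic energy above the reactant at its lowest located minimum at PBE0-D3(BJ)/def2-SVP//B3LYP-D3(BJ)/def2-SVP in the gas phase that comes to 13.2 kcal/mol. A third functional, with a further basis set, remains to be asked, and it yields a barrier in electronic energy above the reactant at its lowest located minimum at ωB97X-D/6-311+G(d,p)//B3LYP-D3(BJ)/def2-SVP in the gas phase that comes to 16.1 kcal/mol.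

Now the two ends of the step. What separates the two molecules once each has relaxed? The optimised structures have a reaction energy of -0.1 kcal/mol in electronic energy between the separate, relaxed molecules of the two sides at B3LYP-D3(BJ)/def2-SVP in the gas phase. Beside it stand a reaction energy of -1.2 kcal/mol in electronic energy between the separate, relaxed molecules of the two sides at B3LYP/def2-SVP//B3LYP-D3(BJ)/def2-SVP in the gas phase and a reaction energy of -0.3 kcal/mol in electronic energy between the separate, relaxed molecules of the two sides at B3LYP-D3(BJ)/6-31G(d)//B3LYP-D3(BJ)/def2-SVP in the gas phase. Then come a reaction energy of -0.4 kcal/mol in electronic energy between the separate, relaxed molecules of the two sides at B3LYP-D3(BJ)/def2-TZVP//B3LYP-D3(BJ)/def2-SVP in the gas phase and a reaction energy of -0.3 kcal/mol in electronic energy between the separate, relaxed molecules of the two sides at PBE0-D3(BJ)/def2-SVP//B3LYP-D3(BJ)/def2-SVP in the gas phase. The remaining level brings a reaction energy of -0.1 kcal/mol in electronic energy between the separate, relaxed molecules of the two sides at ωB97X-D/6-311+G(d,p)//B3LYP-D3(BJ)/def2-SVP in the gas phase.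

One question is left: how far does each barrier stand from the one at the level of the geometry, with the levels taken in the order used above?

First, in electronic energy in the gas phase, the change from B3LYP-D3(BJ)/def2-SVP to B3LYP/def2-SVP//B3LYP-D3(BJ)/def2-SVP moves the barrier, counted from the reactant at its lowest located minimum, by 0.2 kcal/mol, which counts as about the same. Then, in electronic energy in the gas phase, the change from B3LYP-D3(BJ)/def2-SVP to B3LYP-D3(BJ)/6-31G(d)//B3LYP-D3(BJ)/def2-SVP moves the barrier, counted from the reactant at its lowest located minimum, by 0.2 kcal/mol, which counts as about the same. Next, in electronic energy in the gas phase, the change from B3LYP-D3(BJ)/def2-SVP to B3LYP-D3(BJ)/def2-TZVP//B3LYP-D3(BJ)/def2-SVP moves the barrier, counted from the reactant at its lowest located minimum, by 0.1 kcal/mol, which counts as about the same. After that, in electronic energy in the gas phase, the change from B3LYP-D3(BJ)/def2-SVP to PBE0-D3(BJ)/def2-SVP//B3LYP-D3(BJ)/def2-SVP lowers the barrier, counted from the reactant at its lowest located minimum, by 2.4 kcal/mol. Finally, in electronic energy in the gas phase, the change from B3LYP-D3(BJ)/def2-SVP to ωB97X-D/6-311+G(d,p)//B3LYP-D3(BJ)/def2-SVP moves the barrier, counted from the reactant at its lowest located minimum, by 0.5 kcal/mol, which counts as about the same.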